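`C[C:8](=[O:2])[C@H:3](c1ccoc1)[SiH:1](C)C>>C/[C:8]([O:2][SiH:1](C)C)=[CH:3]/c1ccoc1`

`C[C:8](=[O:2])[C@H:3](C(F)F)[SiH:1](C)C>>C/[C:8]([O:2][SiH:1](C)C)=[CH:3]/C(F)F`

Read from left to right, both reactions drawn here are of one class: each is a 1,3-shift of a silyl group from carbon to oxygen.

One group separates these two drawings: the 3-furyl member carries a 3-furyl ring on C3, and the difluoromethyl member carries a difluoromethyl group on that same carbon. The 3-furyl ring has five ring atoms, one of them oxygen; the difluoromethyl group is one carbon bearing two fluorines and a hydrogen. Either group sits directly on a reacting atom: C3 is the carbon that gives up its silicon.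

The rest of the drawing is common to both members. Each starting molecule is a methyl ketone, with carbonyl carbon C8 double-bonded to O2 and joined to C3. Besides the varied group, C3 holds one hydrogen and a silyl group through Si1, and that silicon bears two methyl groups and a hydrogen.

In both reactions the Si1-O2 bond forms and the Si1-C3 bond breaks. In the same step, C3-C8 rises to a double bond and C8-O2 drops to a single bond. Each product is a silyl enol ether, with O2 linking Si1 to C8. C8 keeps its methyl group, and C3 keeps its hydrogen and the varied group.

Both levels use one set of geometries, optimised at B3LYP-D3(BJ)/def2-SVP; electronic energy and the gas phase apply to every barrier here; which barrier is the lower is said only for gaps over 1.0 kcal/mol; either member's barrier starts from the reactant at its lowest located minimum.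

The barriers at B3LYP-D3(BJ)/def2-SVP are 35.2 kcal/mol for the 3-furyl member and 37.8 kcal/mol for the difluoromethyl member: the 3-furyl member has the lower barrier, by 2.6 kcal/mol.

At ωB97M-V/def2-TZVP the barrier is 32.3 kcal/mol for the 3-furyl member and 34.3 kcal/mol for the difluoromethyl member: the 3-furyl member has the lower barrier, by 2.0 kcal/mol.

The change from B3LYP-D3(BJ)/def2-SVP to ωB97M-V/def2-TZVP moves the 3-furyl member's barrier by -2.9 kcal/mol and the difluoromethyl member's by -3.5 kcal/mol; with its sign, as the difluoromethyl member's barrier less the 3-furyl member's, the gap reads +2.6 kcal/mol and then +2.0 kcal/mol: a move of 0.6 kcal/mol.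

With 196 pairs of 185 reactions of this class counted, a barrier's move has a median size of 3.4 kcal/mol, a gap's move one of 0.4 kcal/mol, and eight of ten gaps move by no more than 0.8 kcal/mol; 127 of the pairs have a gap that is called at B3LYP-D3(BJ)/def2-SVP: at ωB97M-V/def2-TZVP the order is kept in 117 of these, turned round in none and too close to call in 10; this pair is one of those counted.

Turning to a further pair of the class, the gap at B3LYP-D3(BJ)/def2-SVP carries over to ωB97M-V/def2-TZVP as it is, within 0.8 kcal/mol in eight cases of ten; a single barrier is another matter: its median move, 3.4 kcal/mol, is at least twice the gap's, 0.4 kcal/mol; the 0.8 kcal/mol comes from the spread of the gaps' moves and says nothing of the error of either level.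

This pair's gap moves by 0.6 kcal/mol, within the allowance of 0.8 kcal/mol; the order of the two holds, with the 3-furyl member the lower at B3LYP-D3(BJ)/def2-SVP as at ωB97M-V/def2-TZVP.

How often such an estimate holds was counted on some computed cases of the class; for further cases it may hold less often.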